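In the reaction as drawn, `FC(F)(F)[C:6]#[N+:9][S-:2].COC[C:3](c1ncco1)=[O:1]>>COC[C@@:3]1(c2ncco2)[C:6](C(F)(F)F)=[N:9][S:2][O:1]1`, the reacting carbon C6 carries a trifluoromethyl group, and the reacting carbon C3 carries a methoxymethyl group and an oxazole ring, attached through the ring carbon that lies between the ring nitrogen and the ring oxygen. The step drawn here, read from left to right, is a 1,3-dipolar cycloaddition of a nitrile sulfide to a carbonyl group. This way round is one of two ways in which these two partners could add; calculation alone does not settle which way such partners take in an experiment. In `FC(F)(F)[C:6]#[N+:9][S-:2]` a chain of three atoms runs from C6 through N9 to S2. C6 and N9 are joined by a triple bond, N9 bears a formal positive charge, S2 bears a formal negative charge, and S2 has no other substituent. In `COC[C:3](=[O:1])c1ncco1`, a ketone, C3 is double-bonded to O1, the terminal atom of the carbonyl group. Two bonds form, each between the partners: C6-C3 joins the two carbons, and S2-O1 joins the sulfur end of the chain to the carbonyl oxygen. C3-O1 drops to a single bond, and C6-N9 is drawn as a double bond in `COC[C@:3]1(c2ncco2)[O:1][S:2][N:9]=[C:6]1C(F)(F)F`. The new bonds close a five-membered ring of C3, C6, N9, S2 and O1, with no formal charge left on N9 or S2. C3 is a stereocentre in this ring, drawn with one configuration. Every barrier here is an electronic energy at B3LYP-D3(BJ)/def2-SVP; as its zero a barrier has the separated molecules; every structure stays as optimised in the gas phase; a solvent model changes the energy alone. From the gas phase to a conductor-like polarizable continuum model of toluene this step's barrier goes from 10.8 kcal/mol to 12.1 kcal/mol, a shift of +1.3 kcal/mol with the change of medium. Taking the 52 counted steps of the class together, the barrier shifts by a median of +1.9 kcal/mol, in eight of ten steps by +1.2 kcal/mol to +2.7 kcal/mol; this step, itself not counted, lies within that span; most steps that come with a remark of their own, like the one given above, were kept out of such counts. When a further step of the class is taken up, add 1.9 kcal/mol to its barrier in the gas phase to estimate the one in the conductor-like model of toluene; the margin that goes with the estimate is 0.8 kcal/mol, the span's greatest distance from the median; what the margin covers is the shift's spread among the counted steps, not a model's error. For the step at hand, 10.8 kcal/mol plus 1.9 kcal/mol gives 12.7 kcal/mol; the barrier computed in the conductor-like model of toluene is 12.1 kcal/mol, so that 0.6 kcal/mol lies between the two, inside the margin; the barrier in the gas phase, left as it is, lies 1.3 kcal/mol from the value computed in the conductor-like model of toluene.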